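What sits on and next to the reacting atoms in `COC(=O)c1ccc([C:6]2=[CH:7][CH2:5][S:2][CH:4]=[CH:3]2)cc1>>COC(=O)c1ccc(/[C:6]([CH:7]=[CH2:5])=[CH:3]/[CH:4]=[S:2])cc1`? C6 carries the aryl group, a benzene ring with a methyl ester group para to C6. C7, C3 and C4 each bear one hydrogen, C5 bears two, and S2 is bonded to C4 and C5.

The step drawn here, read from left to right, is a six-electron ring opening of a 2H-thiopyran, in which the bond from sulfur to the saturated ring carbon breaks, to an open-chain thiocarbonyl compound with a cis middle double bond.

How is the ring of the reactant built? Six atoms close it, in the sequence S2, C4, C3, C6, C7, C5. C3-C4 and C7-C6 are drawn as double bonds, and C6-C3 is the single bond between them. C5 stands between C7 and S2 and carries no double bond; S2-C4 and S2-C5 are the two single bonds at sulfur.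

Which bond is lost? S2-C5 breaks, the one bond drawn as breaking. The ring opens there, and the six former ring atoms make an open chain.

Which bonds between neighbours change their drawn order? C5-C7 rises to a double bond and C7-C6 drops to a single bond. C6-C3 rises to a double bond, C3-C4 drops to a single bond, and S2-C4 rises to a double bond.

What does each reacting atom bear in the product? S2 is now bonded to C4 alone, as a thiocarbonyl sulfur at the end of the chain, and C4 bears it and one hydrogen. C5 is a methylene end, and with C7 it makes a vinyl group on C6, which also bears the aryl group and the double bond to C3.

The two barriers are taken from the reactant at its lowest located minimum; one level serves throughout, B3LYP-D3(BJ)/def2-SVP, for geometries and harmonic frequencies too; free energies are for an ideal gas at 1 atm, 298.15 K; in this class one molecule passes through the saddle point. Zero-point energy, thermal enthalpy and entropy all change on the way up; the first two changes, and minus the temperature times the third, make the electronic barrier a free energy of activation. This step's barrier goes from 23.0 kcal/mol in electronic energy to 21.5 kcal/mol in free energy: by -1.5 kcal/mol. The entropy term alone comes to -0.2 kcal/mol: a single molecule keeps its translation and nearly all its rotation on the way to the saddle point. -1.6 kcal/mol is the median correction over 53 of the class's steps, and -2.2 kcal/mol to -1.4 kcal/mol holds four in five of them; the step told here lies inside that range. The rule to carry over: electronic barrier less 1.6 kcal/mol gives the barrier in free energy, within 0.6 kcal/mol for at least four in five counted steps. On this step the rule predicts 21.4 kcal/mol, the calculation finds 21.5 kcal/mol, 0.1 kcal/mol away, inside the margin. With the geometries unchanged, a better level, ωB97M-V/def2-TZVP, gives this step an electronic barrier of 31.0 kcal/mol.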